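Student: Which bonds have to change when `C[C@H]1O[C@H]2C[C@]21C` gives up a hydrogen molecule, and how high does the barrier come out?

Tutor: Look at what sits on the reacting atoms. The labelled reaction is `C1[C@@H]2O[C@H:1]([CH3:5])[C@:6]12[CH3:3]>>C1[C@H](O[CH:1]=[CH2:5])[C:6]1=[CH2:3].[H][H]`. C1 is a ring carbon that carries the ring oxygen, one hydrogen and the methyl carbon C5. C6 is its neighbour in the four-membered ether ring, belongs to the three-membered carbon ring as well, and carries the methyl carbon C3. H5 is one of the hydrogens on C5 and H3 is one of the hydrogens on C3.

Now set the products beside the reactant. C1-C6 breaks, which opens the ether ring. C5-H5 breaks and C3-H3 breaks, and H5-H3 forms. C5-C1 rises to a double bond, and C6-C3 rises to a double bond. The products are `[CH2:5]=[CH:1]O[C@H]1C[C:6]1=[CH2:3]` and `[H][H]`. The six reacting atoms H3, C3, C6, C1, C5 and H5 form a ring at the transition state.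

What would one say from the structures alone? The forecaster reasoned that two strong bonds from carbon to hydrogen would have to weaken while the bond between the two hydrogens was still incomplete, so the step should be costly. It expected relief from two sides. The forecaster argued that opening a small ring fused to another small ring would give energy back, and that the oxygen on C1 would steady positive character growing there. The forecaster thought that the three-membered ring at C6 could hold the new double bond. It therefore expected a barrier below that of dehydrogenating a plain alkane. For the geometry, the forecaster pictured a ring bond that would be largely gone while the two hydrogens would still be some distance apart, so it expected the ring bond to be the more advanced change.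

Now the saddle point itself. The calculation gives H5-H3 at 0.89 Å and C5-H5 at 1.60 Å and C1-C6 at 2.04 Å and C3-H3 at 1.58 Å at the transition state. For reference, the calculation puts C1-C6 at 1.53 Å in the reactant as the data set optimised it and C5-H5 at 1.09 Å. On the ring bond, the blind forecast of 2.15 Å for C1-C6 at the transition state came out 0.11 Å too long, which counts as a hit. On the two hydrogens, the forecast of 1.05 Å for H5-H3 came out 0.16 Å too long.

How far has each bond come? A word on the measures: charges are IAO charges and bond orders are Wiberg bond orders in the IAO basis, at B3LYP-D3(BJ)/def2-SVP on the data set's geometries. By that measure C1-C6 has made 58% of its change in bond order at the transition state, and H5-H3 has made 58% of its change in bond order. For the two bonds to hydrogen, C5-H5 has made 66% of its change in bond order, and C3-H3 has made 66% of its change in bond order. Comparing the two methyl groups, C3-H3 and C5-H5 are about equally far along at the transition state. On the ring bond against the new bond: the blind forecast that C1-C6 would be further along than H5-H3 at the transition state stays open: the calculation does not settle it. The calculation also gives a synchronicity of 0.96 at the transition state, and the saddle point is late.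

Do the leaving hydrogens carry charge? The calculation gives a charge of 0.03 e on H5 at the transition state and a charge of 0.01 e on H3.

Only now the energies, and a convention for them: unless something else is named, an energy here is an electronic energy at ωB97X-D3/def2-TZVP in the gas phase, and a barrier is counted from the reactant as the data set optimised it. The energies at ωB97X-D3/def2-TZVP are those of the data set of Grambow, Pattanaik and Green; the set checked that the motion of the imaginary mode fits the bonds that change and reports no path followed down from the saddle point; bond orders, charges and any energy named at B3LYP-D3(BJ)/def2-SVP are ours, on the data set's geometries. For the climb the calculation gives a 106.2 kcal/mol barrier in electronic energy at ωB97X-D3/def2-TZVP in the gas phase (above the reactant as the data set optimised it). On that height, the blind forecast of 60.0 kcal/mol for the barrier in electronic energy at ωB97X-D3/def2-TZVP in the gas phase (above the reactant as the data set optimised it) came out 46.2 kcal/mol too low. Comparing the two sides, the calculation gives a reaction energy of 50.0 kcal/mol in electronic energy at ωB97X-D3/def2-TZVP in the gas phase (between the two sides as the data set optimised them). For the way back the calculation gives a reverse barrier of 56.3 kcal/mol in electronic energy at ωB97X-D3/def2-TZVP in the gas phase (above the products as the data set optimised them together, as one complex).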